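What does it cost to join this furan to this alkene? Before any energy can mean anything, the structures have to be read. The reaction as drawn is `COc1cc(/[CH:3]=[CH:4]/C(=O)O[C@H]2CC(C)=CC[C@@]3(C)CC[C@@](O)(C(C)C)[C@H]23)ccc1O.o1[cH:1][cH:9][cH:7][cH:8]1>>COc1cc([C@@H:3]2[C@@H:4](C(=O)O[C@H]3CC(C)=CC[C@@]4(C)CC[C@@](O)(C(C)C)[C@H]34)[C@H:8]3O[C@@H:1]2[CH:9]=[CH:7]3)ccc1O`. This is a Diels-Alder reaction.

What has to be known is which atoms change partners. Two bonds form: C3-C1 and C4-C8. C3-C4 drops to a single bond, C1-C9 and C7-C8 drop to single bonds, and C9-C7 turns into a double bond. What sits on the reacting atoms? C3 carries a benzene ring with hydroxy and methoxy groups, C4 carries the ester carbonyl, and C1 and C8 are the two furan carbons bonded to the ring oxygen. The source of both geometries and energies is OrbMol v2, which is a neural network potential. The potential stands in for ωB97M-V with def2-TZVPD. Geometries and energies both include a correction from a small network taught on related steps at the potential's target DFT level.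

With such different groups on C3 and C4, do the two new bonds have the same length at the saddle point? C4-C8 at the transition state, 2.16 Å, is longer than C3-C1, 2.03 Å. What is the yardstick for those lengths? It is the finished bonds, with C3-C1 of length 1.56 Å at the end of the path and C4-C8 measuring 1.57 Å at the path's product end.

A length says how far apart two atoms are; how much bond is there? A word on terms: GFN2-xTB supplied the Wiberg bond orders and the charges. The two new contacts carry a C3-C1 bond order of 0.41 in the transition structure and a C4-C8 bond order of 0.34. The bonds of the reactants need the same check. The alkene shows a C3-C4 bond order of 1.37 in the transition structure. The furan ring shows a C1-C9 bond order of 1.28 and a C7-C8 bond order of 1.30, beside a C9-C7 bond order of 1.57.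

Has charge moved between the two molecules, and in which direction? The furan has given up electron density at the transition state, and the substrate has taken up electron density at the saddle point.

Only now does the cost come in; the scale is gas-phase electronic energy, from the complex of both partners. How high, then, is the barrier? The calculation arrives at a barrier of 27.5 kcal/mol. Does the step give energy back once both bonds stand? It closes with a -3.7 kcal/mol reaction energy between the path's two minima. The barrier is counted from one arrangement and conformer of the partners, and a lower one may exist. The carbonyl group on the alkene lies away from the diene (exo), and the other approach is not told here.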